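Let us begin with what the board shows. On one side stands the aldehyde `[O:2]=[CH:4]c1cc(F)cc(F)c1`: its carbonyl carbon C4 is bonded to a ring with two fluorines, and its oxygen is O2. On the other side stands a ketene, `O=[C:3]=[CH:7]F` or `CS[CH:7]=[C:3]=O`, with C3 in the middle of the chain and C7 at its end. Two bonds form, C7-C4 and C3-O2. The product we draw holds a four-membered ring with one oxygen in it. The one change we make sits on C7, an atom that gains a bond: the fluoro member carries a fluorine there, and the methylthio member carries the methylthio group. C3, right next to it, is the atom that O2 must reach.

From the structures one would expect the fluorine on C7 to pull electron density out of the ketene and leave C3 a sharper target for O2. The forecaster reasoned that the methylthio group would donate through sulfur and leave C3 a duller target. The forecaster thought that fluorine would also be small enough to leave the approach of C4 free, while the methylthio group should get in its way. The forecaster expected the fluoro member to have the lower barrier, and it guessed a size for the gap between the two.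

We fix our terms here: what follows is electronic energy at ωB97M-V/def2-TZVP on geometries from B3LYP-D3(BJ)/def2-SVP in the gas phase wherever nothing else is named, with each barrier counted from the separated molecules. On the order of the two members, the blind forecast that the fluoro member would have the lower barrier holds: the barrier in electronic energy above the separated molecules at ωB97M-V/def2-TZVP//B3LYP-D3(BJ)/def2-SVP in the gas phase for the methylthio member, 23.0 kcal/mol, is higher than that for the fluoro member, 13.3 kcal/mol. The blind forecast of 3.0 kcal/mol for the gap by which the fluoro member would lie below the other, both barriers taken in electronic energy above the separated molecules at ωB97M-V/def2-TZVP//B3LYP-D3(BJ)/def2-SVP in the gas phase, came out 6.7 kcal/mol too small. Across the pair, the barrier in electronic energy above the separated molecules at ωB97M-V/def2-TZVP//B3LYP-D3(BJ)/def2-SVP in the gas phase of the methylthio member lies 9.7 kcal/mol above that of the fluoro member.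

Now we look at each transition state in turn. The group sits on C7. We start with C7-C4, the bond that forms at that atom. In the calculation, C7-C4 at the transition state of the methylthio member, 2.55 Å, is longer than that bond at the transition state of the fluoro member, 2.45 Å. To follow the bond orders we keep one convention: the bond orders are of Wiberg's kind, in the IAO basis, at B3LYP-D3(BJ)/def2-SVP. How far has C7-C4 come by that count? The share of its change in bond order that C7-C4 has made at the transition state of the fluoro member, 22%, and that at the transition state of the methylthio member, 18%, are about the same.

Then we turn to C3-O2, the bond at the neighbouring carbon. Here the optimised structures show that C3-O2 at the transition state of the fluoro member, 1.80 Å, is longer than that bond at the transition state of the methylthio member, 1.74 Å. And its bond order? The share of its change in bond order that C3-O2 has made at the transition state of the fluoro member, 39%, is smaller than that at the transition state of the methylthio member, 45%. Within the methylthio member, at the transition state of the methylthio member, C3-O2 is further along than C7-C4.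

Where does each member stand on the path as a whole? The transition state is early in both members. And where does the step end, once the ring has closed? The reaction energy in electronic energy between the separate, relaxed molecules of the two sides at ωB97M-V/def2-TZVP//B3LYP-D3(BJ)/def2-SVP in the gas phase for the fluoro member, -41.6 kcal/mol, is lower than that for the methylthio member, -29.8 kcal/mol. One more look at the barriers: the barrier in electronic energy above the separated molecules at B3LYP-D3(BJ)/def2-SVP in the gas phase for the methylthio member, 15.0 kcal/mol, is higher than that for the fluoro member, 8.1 kcal/mol.

Does the C7-C4 distance at the transition state go along with the barrier in this pair? In this pair the lower barrier in electronic energy above the separated molecules at ωB97M-V/def2-TZVP//B3LYP-D3(BJ)/def2-SVP in the gas phase goes with the shorter C7-C4 distance at the transition state.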